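`N#C[C@@H:9](CN)[OH:8]`

Let us draw the ring first: H8, O8, C9 and H9, a ring of four reacting atoms, and everything that changes in this step happens inside it. The molecule around it is `N#C[C@H](O)CN`, or with the labels written in, `N#C[C@@H:9](CN)[OH:8]`. C9 is the carbinol carbon. It carries the cyano group, the aminomethyl group, the hydrogen H9 and the hydroxyl oxygen O8, and O8 in turn carries H8. On the right of the arrow we have two species, `[H][H]` and `N#CC(=O)CN`.

We read the bond changes straight off the drawing. O8-H8 breaks. C9-H9 breaks. H9-H8 forms, and that new bond is the whole of the small product. C9-O8 rises to a double bond, which gives the carbonyl group of the acyl cyanide. The cyano group and the aminomethyl group are drawn the same on both sides of the arrow.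

So what do we want to know? Where on the path does the transition state lie? How high is it? And at that point, how far has each of the three bonds to hydrogen come, set against the others?

Two conventions go up in the corner of the board. For the bonds, the charges are IAO charges and the bond orders are of Wiberg's kind, in the IAO basis. For the energies, the level is B3LYP-D3(BJ)/def2-SVP in the gas phase and the energies are given in electronic energy, unless something else is named; a barrier is counted from the minimum at the reactant end of the path.

Now we walk along the path from the reactant end. We begin near the start of the stretch and look at the distance between the two hydrogens and at the two bonds that hold them: 3% into the stretch of the path in which the bonds change, the electronic energy at B3LYP-D3(BJ)/def2-SVP in the gas phase stands at 37.5 kcal/mol above the minimum at the reactant end of the path; H9-H8 is 1.47 Å long (bond order 0.01), C9-H9 is 1.22 Å long (0.85), O8-H8 is 1.01 Å long (0.76).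

Next we want the position of the saddle point itself. In the calculation, the transition state lies at 44% of the stretch of the path in which the bonds change. Taking the bond changes as the yardstick, judged by how far the bond changes have come, the transition state is central. As for the profile as a whole, the path has a single stage.

What about the three bonds to hydrogen at that place? For the carbon side of the ring, at the transition state, H9-H8 is less advanced than C9-H9. For the oxygen side, at the transition state, O8-H8 is further along than H9-H8.

Each bond also has its own midpoint on the path, and we can write the three under one another. O8-H8 reaches half of its change at 30% of the stretch of the path in which the bonds change. C9-H9 reaches half of its change at 40% of that stretch. H9-H8 reaches half of its change at 58% of that stretch.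

Let us then look at a point close to the top and ask again where H8 and H9 stand, relative to each other and to the atoms they leave: 48% into the stretch of the path in which the bonds change, the electronic energy at B3LYP-D3(BJ)/def2-SVP in the gas phase stands at 90.3 kcal/mol above the minimum at the reactant end of the path; H9-H8 is 0.96 Å long (bond order 0.32), C9-H9 is 1.49 Å long (0.31), O8-H8 is 1.44 Å long (0.12).

That leaves the height of the pass. The optimised saddle point has a barrier in electronic energy above the minimum at the reactant end of the path at B3LYP-D3(BJ)/def2-SVP in the gas phase that comes to 90.8 kcal/mol. On the same geometries, the second method yields a barrier in electronic energy above the minimum at the reactant end of the path at ωB97M-V/def2-TZVP//B3LYP-D3(BJ)/def2-SVP in the gas phase that comes to 93.9 kcal/mol.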